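`C[C:7]1=[C:3](O)O[CH2:1][C:4]1=[O:8]`

To the forecaster, the step was expected to be a shift of the methylene carbon C1 from one ring carbon to another, with nothing entering or leaving. The reactant `C[C:7]1=[C:3](O)O[CH2:1][C:4]1=[O:8]` is a five-membered ring that holds a ring oxygen, the methylene carbon C1, the carbonyl carbon C4, the methyl-bearing carbon C7 and the hydroxyl-bearing carbon C3. The product `C[C:7](=[C:4]=[O:8])[C@:3]1(O)[CH2:1]O1` is a three-membered ring of C1, C3 and the oxygen, and it carries a ketene unit built from C7, C4 and O8. As drawn, C1-C3 forms and C1-C4 breaks, C4-C7 rises to a double bond, and C3-C7 drops to a single bond.

The forecaster pictured a bridged transition state in which C1 would be partly bonded to both C3 and C4. The forecaster reasoned that the product should lie high in energy, since it would give up the conjugation of the enol with the ring carbonyl group and would take on a small ring and a cumulated ketene. The forecaster concluded that a climb of this kind should bring a late transition state. The new bond to C3 was expected to be already short, somewhat beyond a full single bond. The old bond to C4 was expected to be stretched yet still within bonding reach, since the forecaster thought that the ketene could not be complete until C1 departs. The forecaster judged that the substituents would give no real help, and it reasoned that the hydroxyl group would make C3 an unnatural acceptor for a migrating alkyl carbon. The forecaster argued that the absence of a solvent would push the barrier up as well. The barrier was therefore expected to stand above those of typical pericyclic steps.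

In the calculation, the path has a single stage, and the reacting atoms form a ring of four atoms at the saddle point, which has a single imaginary frequency of 639i cm-1. The optimised saddle point has C1-C3 measuring 1.82 Å at the transition state, against C1-C3 measuring 1.47 Å at the product end of the path. For the forming bond, the blind forecast of 1.85 Å for C1-C3 at the transition state came out 0.03 Å too long, which counts as a hit. The breaking bond starts with C1-C4 measuring 1.54 Å at the reactant end of the path and reaches C1-C4 measuring 2.20 Å at the transition state. The forecast of 2.05 Å for C1-C4 came out 0.15 Å too short, which counts as a hit.

How far the bonding has changed is a question for bond orders; charges are IAO charges and bond orders are Wiberg bond orders in the IAO basis, at B3LYP-D3(BJ)/def2-SVP. The saddle point shows a bond order of 0.46 for C1-C3 at the transition state and a bond order of 0.29 for C1-C4. Within the growing ketene unit the computed values are a bond order of 1.49 for C4-C7 and a bond order of 1.92 for C4-O8. On the scale from reactant to product, the two forming and breaking bonds have made 58% of their change in bond order on average. As to the position of the saddle point, the blind forecast that the transition state would be late does not hold: this is a central transition state.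

The energies remain, and energies are given in electronic energy at ωB97M-V/def2-TZVP//B3LYP-D3(BJ)/def2-SVP in the gas phase, unless something else is named, and a barrier is counted from the minimum at the reactant end of the path. The product end lies at a reaction energy of 41.3 kcal/mol in electronic energy between the minima at the two ends of the path at ωB97M-V/def2-TZVP//B3LYP-D3(BJ)/def2-SVP in the gas phase. The calculation gives a barrier in electronic energy above the minimum at the reactant end of the path at ωB97M-V/def2-TZVP//B3LYP-D3(BJ)/def2-SVP in the gas phase that comes to 77.3 kcal/mol. On the height of the climb, the blind forecast of 58.0 kcal/mol for the barrier in electronic energy above the minimum at the reactant end of the path at ωB97M-V/def2-TZVP//B3LYP-D3(BJ)/def2-SVP in the gas phase came out 19.3 kcal/mol too low.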